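`Clc1ccccc1-[n:9]1[n:7][n:2][c:6](-c2ccccc2)[n:5]1`

An ortho-chlorophenyl group sits on N9 and a plain phenyl group sits on C6, and these two aryl groups are the only substituents on the ring. The step is drawn as `Clc1ccccc1-[n:9]1[n:7][n:2][c:6](-c2ccccc2)[n:5]1>>Clc1ccccc1[N-:9][N+:5]#[C:6]c1ccccc1.[N:7]#[N:2]`. The step drawn here, read from left to right, is a loss of dinitrogen from a 2,5-disubstituted tetrazole to a nitrile imine.

The reactant is a five-membered ring of four nitrogens and one carbon. The ring runs N9, N7, N2, C6, N5 and closes back on N9. The chlorine stands on the benzene carbon next to the one that carries N9, and it is no reacting atom. N7 and N2 are neighbours in the ring and carry no substituent, and N5 carries none either. C6 lies between N2 and N5, with its phenyl group pointing out of the drawn ring as the one group on that carbon.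

One reactant gives two products here, and nothing else enters the step. Two ring bonds break: C6-N2 and N9-N7. These are the two bonds that tie the pair N7 and N2 to the rest of the ring. With both gone the ring is open, and that pair leaves as a free molecule of dinitrogen, drawn with a triple bond N7-N2 and no charge. N9, N5 and C6 stay joined as an open chain. C6 keeps its phenyl group and now has a triple bond C6-N5. N5 carries a formal positive charge, and N9 keeps its aryl group and carries a formal negative charge, which leaves this product neutral overall.

Counted from the reactant at its lowest located minimum: electronic energies, gas phase, geometries from B3LYP-D3(BJ)/def2-SVP throughout. At B3LYP/def2-SVP this step's barrier is 34.7 kcal/mol, at B3LYP-D3(BJ)/def2-SVP 34.4 kcal/mol: a move by -0.3 kcal/mol. Eight of ten of the 171 steps of its class computed alike show a move between -0.6 kcal/mol and +0.2 kcal/mol, with a median of -0.1 kcal/mol: this step lies inside that span. The class's median move, -0.1 kcal/mol, is small: what counts on a next step of this class computed alike is the allowance: the barrier at B3LYP/def2-SVP with the median added came within 0.5 kcal/mol of the barrier at B3LYP-D3(BJ)/def2-SVP in eight of ten or more of these steps. This step's own sum, 34.6 kcal/mol, misses its barrier at B3LYP-D3(BJ)/def2-SVP by 0.2 kcal/mol: within the allowance; without the median added the miss is 0.3 kcal/mol; this step is one of the 171 steps counted.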